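`C[N-:2][N+:1]#[C:5]c1cc(F)cc(F)c1.C1C[C:8](=[O:3])C1`

One position changes in this series: the group on C5. Five groups are tried there: 3,5-difluorophenyl, 4-cyanophenyl, 3-chlorophenyl, 2-fluorophenyl and pentafluorophenyl. The partner is the four-membered ketone `O=C1CCC1` throughout. What do all five reactions have in common?

Take the 3,5-difluorophenyl member as drawn: `C[N-:2][N+:1]#[C:5]c1cc(F)cc(F)c1.C1C[C:8](=[O:3])C1>>C[N:2]1[N:1]=[C:5](c2cc(F)cc(F)c2)[O:3][C:8]12CCC2`. Two bonds form, C5-O3 and N2-C8, and the reacting atoms make a ring of five atoms at the transition state. O3-C8 drops to a single bond, and C5-N1, drawn triple in `C[N-:2][N+:1]#[C:5]c1cc(F)cc(F)c1`, is drawn double in `C[N:2]1[N:1]=[C:5](c2cc(F)cc(F)c2)[O:3][C:8]12CCC2`. The product holds a five-membered ring of N2, N1, C5, O3 and C8, and C8 is shared with the four-membered ring of the ketone. Every member carries the same labels on these atoms and closes the same ring.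

Where, then, do the members differ? Each varied group is joined to C5 through one carbon of a six-membered ring, and the differences lie on that ring. The two ring carbons beside the point of attachment give one way of grouping the members. In `C[N-][N+]#Cc1ccccc1F` one of them bears fluorine. In `C[N-][N+]#Cc1c(F)c(F)c(F)c(F)c1F` both do, and so does every other ring position. In the remaining three members both of these carbons bear hydrogen. The cyano group of the 4-cyanophenyl member stands opposite the point of attachment, while the halogens of the 3-chlorophenyl and 3,5-difluorophenyl members stand two ring bonds from it.

How high is the climb to the transition state in each member? Energies are given in electronic energy at ωB97M-V/def2-TZVP//B3LYP-D3(BJ)/def2-SVP in the gas phase and a barrier is counted from the separated molecules, unless something else is named. The five members stand, in rising order of the barrier in electronic energy above the separated molecules at ωB97M-V/def2-TZVP//B3LYP-D3(BJ)/def2-SVP in the gas phase: the 2-fluorophenyl member, 3.0 kcal/mol, and the 4-cyanophenyl member, 3.0 kcal/mol, about the same; the 3,5-difluorophenyl member, 4.3 kcal/mol, and the 3-chlorophenyl member, 4.4 kcal/mol, about the same; the pentafluorophenyl member, 7.9 kcal/mol. Their spread comes out as a range of 4.9 kcal/mol between the lowest and the highest value of the barrier in electronic energy above the separated molecules at ωB97M-V/def2-TZVP//B3LYP-D3(BJ)/def2-SVP in the gas phase in the series.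

What about the other end of the path? The products stand, in rising order of the reaction energy in electronic energy between the separate, relaxed molecules of the two sides at ωB97M-V/def2-TZVP//B3LYP-D3(BJ)/def2-SVP in the gas phase: the 4-cyanophenyl member, -60.0 kcal/mol; the 3,5-difluorophenyl member, -58.9 kcal/mol, and the 3-chlorophenyl member, -58.3 kcal/mol, about the same; the 2-fluorophenyl member, -57.1 kcal/mol; the pentafluorophenyl member, -53.6 kcal/mol. Does the reaction energy go along with the barrier here?

Among the five members, in six of the eight pairs that differ in both, the lower barrier in electronic energy above the separated molecules at ωB97M-V/def2-TZVP//B3LYP-D3(BJ)/def2-SVP in the gas phase goes with the lower reaction energy between the separate, relaxed molecules of the two sides, in the other two with the higher.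

Now the saddle point itself: what do its geometries look like? The two members with fluorine beside the point of attachment have lengths of 2.10 Å for C5-O3 and 2.14 Å for N2-C8 at the transition state of the 2-fluorophenyl member and lengths of 2.06 Å for C5-O3 and 2.14 Å for N2-C8 at the transition state of the pentafluorophenyl member. The other three have lengths of 2.09 Å for C5-O3 and 2.17 Å for N2-C8 at the transition state of the 3,5-difluorophenyl member, lengths of 2.08 Å for C5-O3 and 2.17 Å for N2-C8 at the transition state of the 4-cyanophenyl member and lengths of 2.09 Å for C5-O3 and 2.16 Å for N2-C8 at the transition state of the 3-chlorophenyl member.

Where on the path do these structures lie? For this question, the bond orders are of Wiberg's kind, in the IAO basis, at B3LYP-D3(BJ)/def2-SVP. In the calculation, the transition state is early in all five members. Of the members with fluorine beside the point of attachment, the two forming bonds have made 28% of their change in bond order on average at the transition state of the 2-fluorophenyl member, and the two forming bonds have made 29% of their change in bond order on average at the transition state of the pentafluorophenyl member. For the others, the two forming bonds have made 27% of their change in bond order on average at the transition state of the 3,5-difluorophenyl member. Likewise, the two forming bonds have made 27% of their change in bond order on average at the transition state of the 4-cyanophenyl member, and the two forming bonds have made 27% of their change in bond order on average at the transition state of the 3-chlorophenyl member.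

How evenly do C5-O3 and N2-C8 share the change? The two members with fluorine beside the point of attachment have a synchronicity of 0.83 at the transition state of the 2-fluorophenyl member and a synchronicity of 0.85 at the transition state of the pentafluorophenyl member. The remaining three have a synchronicity of 0.86 at the transition state of the 3,5-difluorophenyl member, a synchronicity of 0.87 at the transition state of the 4-cyanophenyl member and a synchronicity of 0.85 at the transition state of the 3-chlorophenyl member.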